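The question is what happens, bond by bond, in the reaction `COC(=O)Cc1cc[c:7](-[c:6]2[n:9][o:8][c:5](=O)[o:4]2)cn1>>COC(=O)Cc1cc[c:7]([N:9]=[C:6]=[O:4])cn1.O=[C:5]=[O:8]`, and how high its barrier stands. C6 carries the pyridine ring through C7, and C6 is also a member of a five-membered ring, where it sits between N9 and O4. N9 is joined to O8. O8 and O4 both sit on C5, which also bears a carbonyl oxygen outside the ring. C7 is a carbon of the pyridine ring, and a methylene group elsewhere on that ring carries the ester group. As drawn, C7-N9 forms, while C7-C6, N9-O8 and C5-O4 break. C5 leaves with O8 as carbon dioxide, and N9, C6 and O4 stay on C7 as the isocyanate group. The step drawn here, read from left to right, is a loss of carbon dioxide from a dioxazolone to an isocyanate (the Lossen type).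

The forecaster reasoned that N9-O8 was the weakest link in the ring and would stretch sooner than C7-C6 would change. It expected a path in two stages, with nitrogen-oxygen cleavage in the first and migration of the aryl group with loss of carbon dioxide in the second. Much of the rearrangement of heavy atoms should still lie ahead at the saddle point, which would make the transition state central. The forecaster reasoned that the pyridyl group would migrate less readily than an electron-rich aryl group, and that this would raise the barrier.

Now the path itself. Unless something else is named, an energy here is an electronic energy at B3LYP-D3(BJ)/def2-SVP in the gas phase, and a barrier is counted from the minimum at the reactant end of the path. The bond orders are of Wiberg's kind, in the IAO basis and the charges are IAO charges. Take the atoms around N9: at 3% of the stretch of the path in which the bonds change the electronic energy at B3LYP-D3(BJ)/def2-SVP in the gas phase is 11.3 kcal/mol above the minimum at the reactant end of the path, with C7-N9 at 2.39 Å (bond order 0.01), C7-C6 at 1.50 Å (1.00), N9-O8 at 1.46 Å (0.94), C5-O4 at 1.54 Å (0.81).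

Where does the transition state lie? The transition state lies at 37% of the stretch of the path in which the bonds change. The blind forecast that the transition state would be central holds: judged by how far the bond changes have come at the transition state, 45% on average (under 40% early, over 60% late), the transition state is central; the per cent of the stretch says where it lies on the way, which is another measure.

How high is the barrier? The calculation gives a barrier in electronic energy above the minimum at the reactant end of the path at ωB97M-V/def2-TZVP//B3LYP-D3(BJ)/def2-SVP in the gas phase that comes to 44.2 kcal/mol. Beside it stands a barrier in electronic energy above the minimum at the reactant end of the path at B3LYP-D3(BJ)/def2-SVP in the gas phase that comes to 41.6 kcal/mol. The blind forecast of 33.0 kcal/mol for the barrier in electronic energy above the minimum at the reactant end of the path at B3LYP-D3(BJ)/def2-SVP in the gas phase lies 8.6 kcal/mol under the calculated value.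

Do the bonds change together or one after the other? Along the path C5-O4 changes before C7-C6, and along the path C7-N9 lags behind C5-O4. Along the path N9-O8 changes before C7-N9. As for N9-O8 and C7-C6, the blind forecast that N9-O8 would change before C7-C6 along the path holds: along the path N9-O8 changes before C7-C6. Now the shape of the path. The forecast that the path would run in two stages does not hold: the path runs in one stage.

Next, look at C7 and its two neighbours N9 and C6: at 100% of the stretch of the path in which the bonds change the electronic energy at B3LYP-D3(BJ)/def2-SVP in the gas phase is 16.4 kcal/mol below the minimum at the reactant end of the path, with C7-N9 at 1.44 Å (bond order 0.93), C7-C6 at 2.04 Å (0.08), N9-O8 at 2.72 Å (0.00), C5-O4 at 2.58 Å (0.01). The point at 100% of that stretch is not the path's end: its energy stands 30.1 kcal/mol above the minimum at the product end of the path. The calculation finds a reaction energy of -46.5 kcal/mol in electronic energy between the minima at the two ends of the path at B3LYP-D3(BJ)/def2-SVP in the gas phase.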